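Both sides of this step carry the same atoms and the same bonds: a pyrazole ring fused to a sulfoxide ring, a chlorophenyl group on a pyrazole nitrogen, and a fluorophenyl group on the carbonyl. Here is the molecule: `[O-][S@+]1Cc2nn(-c3cccc(Cl)c3)[c:6]([NH:1][C:2]([c:4]3c(F)ccc[cH:7]3)=[O:5])c2C1`. The step is a turn around the carbon-nitrogen bond in an N-aryl amide. The moving part is C2-N1, where C2 carries O5 and C4 of the fluorophenyl ring, and N1 carries H1 and C6 of the pyrazole ring. OrbMol v2 (a neural network potential) gave both geometries and energies.

The forecaster began from the drawing and took the start as the usual secondary amide, with the end as the less favoured form that swung the pyrazole ring towards the fluorophenyl ring. Turning about C2-N1 broke the overlap between the nitrogen lone pair and the carbonyl, and the forecaster took that loss as the source of the barrier. A plain secondary amide served as the yardstick, and this one was judged cheaper: the lone pair was already partly shared with the pyrazole ring, the fluorophenyl group donated into the carbonyl and competed with nitrogen, and the saddle point relieved crowding between the carbonyl and the ring bearing C6 while gaining some overlap between the lone pair and that ring. Pushing the other way, the ortho fluorine probably sat near H1 at the start, a weak attraction that held its ring in plane and was lost on the way up. The sulfoxide seemed too remote to count for more than a mild pull on electrons, and the chlorophenyl group added some pressure in passing. The forecaster then committed to a figure a little below the yardstick and pictured C2-N1 stretching to almost single-bond length over a pyramidalised nitrogen.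

Now for the calculation. The potential aims to copy ωB97M-V/def2-TZVPD. The side of O5 is held by C6 at the outset and by H1 at the finish. At the top the torsion angle O5-C2-N1-H1 comes to 69°; it is about 175° at the outset and about 5° at the finish. The torsion O5-C2-N1-C6 is about 0° at the outset, -62° at the top and about -175° at the finish. At the top C6 and H1 straddle the carbonyl plane and lean toward O5. Values are gas-phase electronic energy, counted from the starting minimum, if nothing else is said. The step costs a barrier of 17.5 kcal/mol in electronic energy. The barrier rests on a single initial conformer. It also carries a barrier of 16.8 kcal/mol in free energy at 298 K, low modes after Grimme. The end minus the start is 0.6 kcal/mol in electronic energy, too little to call one the lower. The free energy of the step at 298 K comes to 1.0 kcal/mol.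

Then the geometry. At the outset C2-N1 is 1.37 Å, at the top 1.45 Å, at the finish 1.38 Å. The sum of the three bond angles at N1 moves from 360° through about 340° at the top to 360°. At the top C2-O5 is 1.20 Å; it is 1.21 Å at the outset and 1.21 Å at the finish. At the top C2-C4 reads 1.49 Å; it is 1.50 Å at the outset and 1.50 Å at the finish. Two neighbouring bonds join in. A turn about N1-C6 comes with the motion. The tilt about C2-C4, counted from flat, reads about 20° at the top, against about 0° at the outset and about 50° at the finish. A turn about C2-C4 comes with the motion. One route stays open. Only one of the two paths over the top was calculated.

Time to score the forecast. On the barrier in electronic energy the forecaster gave 16.5 kcal/mol, which is 1.0 kcal/mol too low. The guess of 1.43 Å for the axis at the saddle point turned out 0.02 Å too short.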